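Reading `CCOC(=O)[C:1]1=[CH:9][C:5](=O)[C@H:4]1Cl>>CCOC(=O)/[C:1]([CH:9]=[C:5]=O)=[CH:4]/Cl` from the left: C4 carries the chlorine and one hydrogen, C5 is the ring carbonyl carbon, C9 carries one hydrogen and C1 carries the ethyl ester. The drawn reactant has a ring of four members. Going to the right side, the C5-C4 bond breaks, C5-C9 rises to a double bond, C1-C4 rises to a double bond and C9-C1 drops to a single bond. As drawn, from left to right, this step is an electrocyclic ring opening of a cyclobutenone to a vinylketene.

The forecaster reasoned that nothing is transferred or added here, so the barrier should rest on the gain from opening the ring against the cost of the conrotatory twist and on which way the C4 substituent turns. The forecaster reasoned that a chlorine trans to the ester in the product must have turned inward during the opening, with the hydrogen turning outward. The forecaster argued that a halogen would prefer the outward turn because its filled orbitals would repel the density building at the breaking bond. An inward chlorine should therefore add to the barrier. The forecaster concluded that the barrier would be that of an ordinary opening plus this cost. The forecaster judged that the product trades the ring for a lost carbon-carbon sigma bond and a ketene, so the step should end uphill in electronic energy. The inward chlorine should make the vinylketene less comfortable as well.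

Now for the energies. Unless something else is named, an energy here is an electronic energy at ωB97M-V/def2-TZVP on geometries from B3LYP-D3(BJ)/def2-SVP in the gas phase, and a barrier is counted from the reactant at its lowest located minimum. For the saddle point of this opening, the calculation gives a barrier of 34.2 kcal/mol in electronic energy above the reactant at its lowest located minimum at ωB97M-V/def2-TZVP//B3LYP-D3(BJ)/def2-SVP in the gas phase. The blind forecast of 32.0 kcal/mol for the barrier in electronic energy above the reactant at its lowest located minimum at ωB97M-V/def2-TZVP//B3LYP-D3(BJ)/def2-SVP in the gas phase came out 2.2 kcal/mol too low.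

Next on the ladder of energy kinds stands a barrier of 32.5 kcal/mol in electronic energy with zero-point energy above the reactant at its lowest located minimum at ωB97M-V/def2-TZVP//B3LYP-D3(BJ)/def2-SVP in the gas phase. Then comes a barrier of 32.5 kcal/mol in enthalpy above the reactant at its lowest located minimum at ωB97M-V/def2-TZVP//B3LYP-D3(BJ)/def2-SVP in the gas phase. The next rung is a barrier of 32.7 kcal/mol in free energy (harmonic, 1 atm) above the reactant at its lowest located minimum at ωB97M-V/def2-TZVP//B3LYP-D3(BJ)/def2-SVP in the gas phase. Changing the standard state gives a barrier of 32.7 kcal/mol in free energy (harmonic, 1 M) above the reactant at its lowest located minimum at ωB97M-V/def2-TZVP//B3LYP-D3(BJ)/def2-SVP in the gas phase. The low-mode treatment after Grimme gives each vibration an entropy between that of a harmonic oscillator and that of a free rotor, closer to the rotor the softer the vibration, while zero-point energy and enthalpy stay harmonic. That treatment yields a barrier of 32.5 kcal/mol in free energy (low modes after Grimme, 1 atm) above the reactant at its lowest located minimum at ωB97M-V/def2-TZVP//B3LYP-D3(BJ)/def2-SVP in the gas phase. Last on this ladder comes a barrier of 32.5 kcal/mol in free energy (low modes after Grimme, 1 M) above the reactant at its lowest located minimum at ωB97M-V/def2-TZVP//B3LYP-D3(BJ)/def2-SVP in the gas phase.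

Now the same geometries under other levels. On the geometries optimised at B3LYP-D3(BJ)/def2-SVP, the saddle point's and those of the minima on both sides, the barrier in electronic energy above the reactant at its lowest located minimum in the gas phase comes to 30.9 kcal/mol at B3LYP-D3(BJ)/def2-SVP, 33.8 kcal/mol at M06-2X/6-311+G(d,p), 33.3 kcal/mol at M06-2X/def2-TZVP, 32.6 kcal/mol at PBE0-D3(BJ)/def2-TZVP and 34.2 kcal/mol at ωB97M-V/def2-TZVP. Shift by shift, going from B3LYP-D3(BJ)/def2-SVP to M06-2X/6-311+G(d,p)//B3LYP-D3(BJ)/def2-SVP, in electronic energy in the gas phase, raises the barrier, counted from the reactant at its lowest located minimum, by 2.9 kcal/mol. Likewise, going from B3LYP-D3(BJ)/def2-SVP to M06-2X/def2-TZVP//B3LYP-D3(BJ)/def2-SVP, in electronic energy in the gas phase, raises the barrier, counted from the reactant at its lowest located minimum, by 2.4 kcal/mol. And going from B3LYP-D3(BJ)/def2-SVP to PBE0-D3(BJ)/def2-TZVP//B3LYP-D3(BJ)/def2-SVP, in electronic energy in the gas phase, raises the barrier, counted from the reactant at its lowest located minimum, by 1.8 kcal/mol.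

On to where the step leads. The step has a reaction energy in electronic energy between the minima at the two ends of the path at B3LYP-D3(BJ)/def2-SVP in the gas phase that comes to -11.2 kcal/mol. It has a reaction energy in electronic energy between the minima at the two ends of the path at ωB97M-V/def2-TZVP//B3LYP-D3(BJ)/def2-SVP in the gas phase that comes to -7.0 kcal/mol. It also has a reaction energy in electronic energy between the separate, relaxed molecules of the two sides at ωB97M-V/def2-TZVP//B3LYP-D3(BJ)/def2-SVP in the gas phase that comes to -9.5 kcal/mol. The blind forecast of 5.0 kcal/mol for the reaction energy in electronic energy between the separate, relaxed molecules of the two sides at ωB97M-V/def2-TZVP//B3LYP-D3(BJ)/def2-SVP in the gas phase came out 14.5 kcal/mol too high.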